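`CCC(=O)C(C)(C)[c:2]1[n:1][s:5][c:4](=O)[o:6]1>>CCC(=O)C(C)(C)[C:2]#[N+:1][S-:5].O=[C:4]=[O:6]`

`CC(=O)OCC(C)(C)[c:2]1[n:1][s:5][c:4](=O)[o:6]1>>CC(=O)OCC(C)(C)[C:2]#[N+:1][S-:5].O=[C:4]=[O:6]`

Taken from left to right as drawn, the one reaction is a loss of carbon dioxide from a 1,3,4-oxathiazol-2-one to a nitrile sulfide and so is the other.

In both reactions one molecule stands on the left-hand side and two on the right-hand side. The left-hand molecule holds a five-membered ring of C2, N1, S5, C4 and O6, with a doubly bonded oxygen on C4 and, on C2, a carbon bearing two methyl groups. The right-hand side holds carbon dioxide, made up of C4, O6 and that doubly bonded oxygen, and an open chain in which C2, N1 and S5 stand in a row, with C2 still attached to the dimethyl carbon. Two ring bonds are gone on the right-hand side, C2-O6 and S5-C4, so the ring is open. C2-N1, a double bond in the ring as drawn, is a triple bond in the chain, with a formal positive charge on N1 and a formal negative charge on S5. C4-O6 rises to a double bond. The changed group sits on the dimethyl carbon: the propanoyl member carries a propanoyl group there, the acetoxymethyl member an acetoxymethyl group. On each side of both reactions this group stands one carbon removed from C2.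

Two reaction energies within 1.0 kcal/mol of each other are too close to call; otherwise the more negative one is named as the lower; the four numbers rest on the structures optimised at B3LYP-D3(BJ)/def2-SVP, on which the harmonic frequencies are computed at the same level; both reaction energies are defined alike: the difference between the separate, relaxed molecules of the two sides, with the left-hand side subtracted; the four reaction energies are computed at B3LYP-D3(BJ)/def2-SVP for the gas phase; zero-point correction means adding, for each molecule, the energy that its harmonic vibrations keep at absolute zero.

In electronic energy the propanoyl member shows a reaction energy of 16.4 kcal/mol, the acetoxymethyl member one of 17.5 kcal/mol: the propanoyl member is lower in reaction energy by 1.1 kcal/mol.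

The propanoyl member's reaction energy in the zero-point-corrected energy amounts to 13.7 kcal/mol, the acetoxymethyl member's to 14.9 kcal/mol; the propanoyl member's reaction energy is the lower of the two, by 1.2 kcal/mol.

The acetoxymethyl member's reaction energy less the propanoyl member's equals the energy of an exchange on paper, in which the acetoxymethyl member's reaction runs forwards and the propanoyl member's backwards.

Between electronic energy and the zero-point-corrected energy the shifts in reaction energy are -2.7 kcal/mol for the propanoyl member, -2.6 kcal/mol for the acetoxymethyl member; the difference between the two changes by 0.1 kcal/mol, from +1.1 kcal/mol to +1.2 kcal/mol.

From 157 reactions of this class 189 pairs were formed and counted: 0.1 kcal/mol is the median size of a difference's change, 2.5 kcal/mol that of a reaction energy's shift; in eight pairs out of ten the change is 0.1 kcal/mol or less; a lower member can be named in electronic energy in 50 pairs: in the zero-point-corrected energy the same member is lower in 48, the other in none, and the call is too close in 2; this pair is part of that count.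

Looking ahead to the next pair of this class, the difference in electronic energy serves as the estimate in the zero-point-corrected energy, to within 0.1 kcal/mol eight times out of ten; of the 50 ranked pairs the ranking survives in 48; the 0.1 kcal/mol of a difference compares with 2.5 kcal/mol for a reaction energy on its own: at least double; the counts compare one setting with the other and give no verdict on the harmonic treatment.

In this pair the difference changes by 0.1 kcal/mol, within the rule's 0.1 kcal/mol; in electronic energy as in the zero-point-corrected energy, the lower reaction energy belongs to the propanoyl member.

How often such an estimate holds was counted on some computed cases of the class; for further cases it may hold less often.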